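Which bonds change in this step, and what stands on each side of the arrow?

Take the drawing as it stands, and read the groups on and next to the reacting atoms: `O=[C:1]1[CH2:9][C@H:6](c2ncco2)[O:8]1>>O=[C:1]=[O:8].c1coc([CH:6]=[CH2:9])n1`. As drawn, from left to right, this step is a loss of carbon dioxide from a beta-lactone ([2+2] cycloreversion to an alkene).

The left side is one molecule, `O=[C:1]1[CH2:9][C@H:6](c2ncco2)[O:8]1`, a four-membered lactone ring with an oxazole ring as its one substituent. That oxazole is attached through the ring carbon standing between its nitrogen and its oxygen, and the atom that bears it is C6, a stereocentre as drawn with one hydrogen of its own. C9 is a methylene group with two hydrogens, and it is bonded to the carbonyl carbon C1. The ring oxygen O8 joins C1 to C6.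

The right side is two molecules. One is carbon dioxide, `O=[C:1]=[O:8]`, with C1 as its central carbon, holding O8 and the former carbonyl oxygen. The other is the alkene `[CH2:9]=[CH:6]c1ncco1`, with the oxazole on C6 and with C9 as its methylene end. C6 is no stereocentre in this alkene.

Two bonds of the ring break: C9-C1 and C6-O8. No pair of atoms that stands apart in the lactone is bonded on the product side. C9-C6 rises to a double bond, and O8-C1 rises to a double bond.

Energies, geometries and harmonic frequencies alike come from B3LYP-D3(BJ)/def2-SVP, gas phase; for both reaction energies the reactant side's energy is taken off the product side's: a difference between the separate, relaxed molecules of the two sides; in this class one molecule becomes two; each species counts as an ideal gas at 1 atm, 298.15 K. The correction of this step is -13.2 kcal/mol: its reaction energy is -14.4 kcal/mol in electronic energy and -27.6 kcal/mol in free energy. -11.3 kcal/mol is the entropy term by itself: splitting one molecule into two trades vibration for translation and rotation; zero-point energy and thermal enthalpy make up the other -1.9 kcal/mol of the correction. Across all classes, over 8,144 computed steps in which one molecule becomes two (none larger than 24 non-hydrogen atoms), the correction has a median of -15.1 kcal/mol, and four in five lie between -17.1 kcal/mol and -13.3 kcal/mol; so a step of no known class is estimated by its electronic reaction energy less 15.1 kcal/mol, with 2.0 kcal/mol as the margin. That margin comes from the steps counted, most of which lose a small molecule, and does not hold for every class: many steps that split a molecule take off about 18 kcal/mol. In this class by itself 172 steps are counted: a median correction of -13.4 kcal/mol, with four in five from -14.3 kcal/mol to -13.1 kcal/mol; this step's own correction lies inside that range. On a further step of the class the estimate of the reaction energy in free energy is its electronic reaction energy less 13.4 kcal/mol, give or take 0.9 kcal/mol (how far that range reaches from its median); both margins are on the correction between the two kinds of energy, neither on the level's own error. On this step, by the count of molecules alone, -14.4 kcal/mol less 15.1 kcal/mol gives -29.5 kcal/mol, 1.9 kcal/mol from the computed -27.6 kcal/mol: inside the count's margin of 2.0 kcal/mol. The class's rule on this step: -14.4 kcal/mol less 13.4 kcal/mol gives -27.8 kcal/mol, 0.2 kcal/mol from the computed -27.6 kcal/mol, inside the class's margin of 0.9 kcal/mol; of the two the class's rule lands nearer.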